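Two bonds have to be made in `C/[N+:3]([CH2-:1])=[CH:8]/[C:7](C)=O.C/[CH:4]=[CH:2]\[N+](=O)[O-]>>C[N:3]1[CH2:1][C@H:4](C)[C@H:2]([N+](=O)[O-])[C@H:8]1[C:7](C)=O`: C8-C2 and C1-C4. C2-C4 and N3-C8 each drop to a single bond, and no bond on the drawing breaks. The step drawn here, read from left to right, is a 1,3-dipolar cycloaddition of an azomethine ylide to an alkene.

Check the atoms one at a time. In the azomethine ylide `C/[N+:3]([CH2-:1])=[CH:8]/[C:7](C)=O`, N3 carries a formal positive charge and a methyl group, C1 is a methylene end with a formal negative charge, and C8 bears an acetyl group whose carbonyl carbon is C7. C1 and C8 are the two ends of the ylide, with N3 between them. In the alkene `C/[CH:4]=[CH:2]\[N+](=O)[O-]`, C2 bears the nitro group and C4 a methyl group. Each new bond joins a carbon of the ylide to a carbon of the alkene. C1 is joined to C4 and C8 to C2, so a ring closes through N3, which takes part in neither new bond. The product `C[N:3]1[CH2:1][C@H:4](C)[C@H:2]([N+](=O)[O-])[C@H:8]1[C:7](C)=O` as drawn holds a five-membered ring, with stereocentres at C4, C2 and C8. The nitro group stays on C2 and the acetyl group stays on C8 on both sides of the arrow. A drawing of the two sides says nothing about the way between them, and that way needs testing, one pair of atoms at a time.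

The terms come first. By bond order is meant the Wiberg bond order in the IAO basis, by charge the IAO charge. The setting, unless another is named: electronic energy, B3LYP-D3(BJ)/def2-SVP, the gas phase, with a barrier measured from the complex of the two partners.

What separates C8 from C2, and C1 from C4, at the near end of the stretch where the bonds change? Once 1% of the stretch of the path in which the bonds change lies behind, the electronic energy at B3LYP-D3(BJ)/def2-SVP in the gas phase has come to 1.3 kcal/mol above the complex of the two partners; C8-C2 measures 2.84 Å (bond order 0.05), C1-C4 measures 2.69 Å (0.10).

Where does the transition state lie? The transition state comes at 29% of the stretch of the path in which the bonds change. The optimised structure there is endo, with the acetyl carbonyl group s-cis to the reacting N3-C8 double bond. How high is that saddle point? The calculation gives a 4.4 kcal/mol barrier in electronic energy above the complex of the two partners at B3LYP-D3(BJ)/def2-SVP in the gas phase. Beside it stands a 7.0 kcal/mol barrier in electronic energy above the complex of the two partners at ωB97M-V/def2-TZVP//B3LYP-D3(BJ)/def2-SVP in the gas phase. How far have the bond changes come at that saddle point? Judged by how far the bond changes have come at the transition state, 25% on average (under 40% early, over 60% late), the transition state is early; the per cent of the stretch says where it lies on the way, which is another measure.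

Do C8-C2 and C1-C4 change together or one after the other? Along the path C8-C2 lags behind C1-C4. And where does each of the two pass its midpoint? C1-C4 is half changed at 36% of the stretch of the path in which the bonds change; C8-C2 is half changed at 72% of that stretch.

Look again at C8 and C2, and at C1 and C4: what separates them further along? Once 73% of the stretch of the path in which the bonds change lies behind, the electronic energy at B3LYP-D3(BJ)/def2-SVP in the gas phase has come to 11.7 kcal/mol below the complex of the two partners; C8-C2 measures 2.14 Å (bond order 0.50), C1-C4 measures 1.60 Å (0.91). The path goes on beyond the point at 73% of that stretch: the energy there is still 22.2 kcal/mol above the minimum at the product end of the path. The calculation finds a reaction energy that comes to -33.9 kcal/mol in electronic energy between the minima at the two ends of the path at B3LYP-D3(BJ)/def2-SVP in the gas phase. For steps of this kind the more reliable ωB97M-V/def2-TZVP puts the reaction energy about 9 kcal/mol lower than B3LYP-D3(BJ)/def2-SVP does, which would make it about -43 kcal/mol for this step.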